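A silyl group and a methoxymethyl group flank the alkene in the reaction `COC/[CH:2]=[CH:4]/[CH2:7][SiH3:1]>>COC[C@H:2]([CH:4]=[CH2:7])[SiH3:1]`. As drawn, from left to right, this step is a 1,3-silyl shift of an allylsilane. The reactant `COC/[CH:2]=[CH:4]/[CH2:7][SiH3:1]` has a backbone of four carbons, with a methoxy group on one end and a silyl group on the other. Its double bond lies between C2 and C4 and is drawn trans. C2 bears one hydrogen and the methoxymethyl group, and C4 bears one hydrogen and the methylene carbon C7. C7 bears two hydrogens and Si1, and Si1 carries three hydrogens of its own. The oxygen stands one carbon away from C2, and neither it nor its methyl group belongs to the reacting atoms. Those are four: Si1, C2, C4 and C7. Four bonds among them change. The bond Si1-C7 breaks. The bond Si1-C2 forms. The bond C4-C2 drops to a single bond. The bond C7-C4 rises to a double bond. Silicon keeps its three hydrogens, and C4 keeps its one hydrogen. The product `[CH2:7]=[CH:4][C@H:2]([SiH3:1])COC` is an isomer of the reactant. New in it are the silicon bond on C2 and a terminal vinyl group made of C4 and C7, with C7 now a methylene end. C2 now bears four different groups: hydrogen, silyl, methoxymethyl and vinyl. It is a stereocentre, drawn with a defined configuration, and the reactant has no such centre. Geometries from B3LYP-D3(BJ)/def2-SVP; on them electronic energies in the gas phase, barriers from the reactant at its lowest located minimum. Between B3LYP-D3(BJ)/def2-SVP and B3LYP-D3(BJ)/def2-TZVP this step's barrier moves by -0.3 kcal/mol: from 49.2 kcal/mol to 48.9 kcal/mol. Its class, 138 steps computed alike, has a median of -1.3 kcal/mol for that change, with eight of ten from -1.6 kcal/mol to -0.9 kcal/mol: this step lies over the upper end of that span. The barrier at B3LYP-D3(BJ)/def2-SVP with the class's median added came within 0.4 kcal/mol of the barrier at B3LYP-D3(BJ)/def2-TZVP in eight of ten or more of these steps: allow for as much on a next step of the class. This step's own sum, 47.9 kcal/mol, misses its barrier at B3LYP-D3(BJ)/def2-TZVP by 1.0 kcal/mol: more than the allowance; taken as it is, the barrier at B3LYP-D3(BJ)/def2-SVP misses that at B3LYP-D3(BJ)/def2-TZVP by 0.3 kcal/mol; this step is one of the 138 steps counted.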